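The furan `Cl[c:1]1[cH:9][cH:6][cH:5]o1` carries a chlorine atom on C1, next to the ring oxygen, while C5, on the other side of that oxygen, bears only hydrogen. In the enal `CO/[CH:4]=[CH:2]/C=O` the methoxy group sits on C4 and the aldehyde group on C2. As drawn, C1-C4 forms and C5-C2 forms, and the ring oxygen becomes a bridge in the bicyclic product `CO[C@@H]1[C@@H](C=O)[C@H]2C=C[C@]1(Cl)O2`; chlorine and methoxy end up on neighbouring carbons. The reacting atoms form a ring of six atoms at the transition state, in the endo arrangement with the enal s-cis.

The forecaster reasoned that chlorine would weaken the diene and that the methoxy group would blunt the pull of the aldehyde on the double bond. It reasoned that pairing C1 with C4 should be the poorer of the two possible orientations, and it expected this penalty to outweigh any help from the endo, s-cis arrangement. For the reaction energy, the forecaster argued that giving up the cyclic stabilisation of furan for two new single bonds should limit the energy released.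

A convention comes before any energy: unless something else is named, an energy here is an electronic energy at ωB97M-V/def2-TZVP on geometries from B3LYP-D3(BJ)/def2-SVP in the gas phase, and a barrier is counted from the separated molecules. For this saddle point the calculation finds a barrier of 27.0 kcal/mol in electronic energy above the separated molecules at ωB97M-V/def2-TZVP//B3LYP-D3(BJ)/def2-SVP in the gas phase. On the height of the climb, the blind forecast of 24.0 kcal/mol for the barrier in electronic energy above the separated molecules at ωB97M-V/def2-TZVP//B3LYP-D3(BJ)/def2-SVP in the gas phase lies 3.0 kcal/mol under the calculated value. The blind forecast of -13.0 kcal/mol for the reaction energy in electronic energy between the separate, relaxed molecules of the two sides at ωB97M-V/def2-TZVP//B3LYP-D3(BJ)/def2-SVP in the gas phase lies 6.8 kcal/mol under the calculated value.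

The same saddle point can be quoted in other kinds of energy. With vibrational corrections, going from electronic energy to electronic energy with zero-point energy at B3LYP-D3(BJ)/def2-SVP in the gas phase moves the barrier, counted from the separated molecules, by 0.8 kcal/mol, which counts as about the same. The enthalpy of activation is the enthalpy difference between the transition state and the reactants, thermal contributions included. In that step, going from electronic energy to enthalpy at B3LYP-D3(BJ)/def2-SVP in the gas phase moves the barrier, counted from the separated molecules, by 0.2 kcal/mol, which counts as about the same. For the free energy, going from electronic energy to free energy (harmonic, 1 atm) at B3LYP-D3(BJ)/def2-SVP in the gas phase raises the barrier, counted from the separated molecules, by 14.4 kcal/mol. With the other treatment of the low modes, going from electronic energy to free energy (low modes after Grimme, 1 atm) at B3LYP-D3(BJ)/def2-SVP in the gas phase raises the barrier, counted from the separated molecules, by 14.8 kcal/mol. Changing the standard state of the harmonic value leaves a barrier of 39.4 kcal/mol in free energy (harmonic, 1 M) above the separated molecules at ωB97M-V/def2-TZVP//B3LYP-D3(BJ)/def2-SVP in the gas phase.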